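`C=C/[C:8](C(F)(F)F)=[CH:3]\[CH:1]=[CH:2]/[CH3:9]`
`FC(F)(F)/[C:8]([CH:5]=[CH2:11])=[CH:3]/[CH:1]=[CH:2]\[CH3:9]`

Where does H9 land when it leaves the methyl group: on C8 or on C11?

I start from the structure, `FC(F)(F)/[C:8]([CH:5]=[CH2:11])=[CH:3]/[CH:1]=[CH:2]\[CH3:9]`. I read it from the methyl end. C9 is the methyl carbon, and it carries H9. C2 and C1 share a double bond. C3 and C8 share the next one. C8 bears the trifluoromethyl group and a vinyl group, whose carbons are C5 and C11. That makes three double bonds in one unbroken chain, and I see two carbons that can take the hydrogen.

I write down the first branch: `C=C/[C:8](C(F)(F)F)=[CH:3]\[CH:1]=[CH:2]/[CH3:9]>>C=C[C@@H:8](C(F)(F)F)/[CH:3]=[CH:1]\[CH:2]=[CH2:9]`. H9-C9 breaks and H9-C8 forms. C9-C2 rises to a double bond, and C1-C3 rises to a double bond. C2-C1 drops to a single bond, and C3-C8 drops to a single bond. The vinyl group stays untouched, and the product is `C=C/C=C\[C@@H](C=C)C(F)(F)F`.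

Now the second branch: `FC(F)(F)/[C:8]([CH:5]=[CH2:11])=[CH:3]/[CH:1]=[CH:2]\[CH3:9]>>FC(F)(F)[C:8](=[CH:5]/[CH3:11])/[CH:3]=[CH:1]\[CH:2]=[CH2:9]`. H9-C9 breaks here as well, and H9-C11 forms. The four changes along the chain recur. Two are new: C8-C5 rises to a double bond, and C5-C11 drops to a single bond. C11 ends as a methyl carbon in `C=C/C=C\C(=C/C)C(F)(F)F`.

Three things are open. How far has each new bond to H9 come at its transition state? How high is each barrier? What sets the two saddle points apart?

I fix one convention for the bonds: by bond order is meant the Wiberg bond order in the IAO basis, by charge the IAO charge, at B3LYP-D3(BJ)/def2-SVP.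

I take the one-five path and follow H9 from C9 to C8. H9-C8 stands at 47% of its change in bond order at the transition state of the one-five hydrogen shift to Z-alkene path. Does the departing bond keep pace with it? I check, and at the transition state of the one-five hydrogen shift to Z-alkene path, H9-C9 and H9-C8 are about equally far along.

Now the one-seven path, with H9 travelling from C9 to C11. H9-C11 stands at 47% of its change in bond order at the transition state of the one-seven hydrogen shift to EZ-alkenes path. I check its partner bond as well, and H9-C9 and H9-C11 are about equally far along at the transition state of the one-seven hydrogen shift to EZ-alkenes path. Where does each saddle point stand along its own path? The transition state is central in both paths.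

I turn to energy, and I fix that convention too: energies are given in electronic energy at ωB97M-V/def2-TZVP//B3LYP-D3(BJ)/def2-SVP in the gas phase, unless something else is named, and a barrier is counted from the reactant at its lowest located minimum. I set the two paths side by side: going from the one-seven hydrogen shift to EZ-alkenes path to the one-five hydrogen shift to Z-alkene path raises the barrier in electronic energy above the reactant at its lowest located minimum at ωB97M-V/def2-TZVP//B3LYP-D3(BJ)/def2-SVP in the gas phase by 13.5 kcal/mol, from 27.8 kcal/mol to 41.3 kcal/mol. That gives me the answer to my opening question in computed terms. The one-seven hydrogen shift to EZ-alkenes path is favoured over the one-five hydrogen shift to Z-alkene path, of the paths computed.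

What separates the two saddle points? I begin at the departing end. The two paths are about the same in the share of its change in bond order that H9-C9 has made, the charge on H9 and the charge on C9, all at the transition state. I move to the carbon that receives the hydrogen. The optimised structures show C8 with a charge of -0.13 e at the transition state of the one-five hydrogen shift to Z-alkene path, and C11 with a charge of -0.33 e at the transition state of the one-seven hydrogen shift to EZ-alkenes path.

What about the products against the reactant? The reaction energy in electronic energy between the separate, relaxed molecules of the two sides at ωB97M-V/def2-TZVP//B3LYP-D3(BJ)/def2-SVP in the gas phase on the one-seven hydrogen shift to EZ-alkenes path, -0.8 kcal/mol, is lower than that on the one-five hydrogen shift to Z-alkene path, 3.9 kcal/mol.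

One further comparison remains, from the method that gave the geometries. The barrier in electronic energy above the reactant at its lowest located minimum at B3LYP-D3(BJ)/def2-SVP in the gas phase on the one-five hydrogen shift to Z-alkene path, 39.9 kcal/mol, is higher than that on the one-seven hydrogen shift to EZ-alkenes path, 22.2 kcal/mol.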